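`COC=[C:5]=[O:6].O=[C:7]=[CH:1]C(F)(F)F`

As drawn, C5 is the central carbon of one ketene, `COC=[C:5]=[O:6]`, with O6 as its oxygen, and the carbon next to C5 carries a methoxy group and a hydrogen. In the other ketene, `O=[C:7]=[CH:1]C(F)(F)F`, C7 is the central carbon, and C1, its neighbour, bears a trifluoromethyl group and a hydrogen. The step drawn here, read from left to right, is a [2+2] cycloaddition of two ketenes to a 4-alkylidene beta-lactone (the diketene type). In the product, `CO/C=[C:5]1/[O:6][C:7](=O)[C@H:1]1C(F)(F)F`, C1-C5 is a new bond and C7-O6 is a new bond, and a four-membered ring of C1, C5, O6 and C7 closes. C1-C7 drops to a single bond, and C5-O6 drops to a single bond. C7 keeps its own oxygen as a carbonyl group on the ring, and the carbon with the methoxy group stays doubly bonded to C5, outside the ring.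

The saddle point that joins these structures and the minima on both sides were optimised at B3LYP-D3(BJ)/def2-SVP. Every other level in this discussion is a single point on those geometries. Two questions are open. How high is the barrier at the geometry's own level, and what reaction energy stands beside it? How far do those numbers differ from level to level?

Unless something else is named, an energy here is an electronic energy at B3LYP-D3(BJ)/def2-SVP in the gas phase, and a barrier is counted from the separated molecules. For the step as drawn, the calculation finds a 16.6 kcal/mol barrier in electronic energy above the separated molecules at B3LYP-D3(BJ)/def2-SVP in the gas phase. Beside it stands a -37.4 kcal/mol reaction energy in electronic energy between the separate, relaxed molecules of the two sides at B3LYP-D3(BJ)/def2-SVP in the gas phase.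

What does B3LYP/6-31G(d) assign to the same geometries? On those geometries the result is a 20.9 kcal/mol barrier in electronic energy above the separated molecules at B3LYP/6-31G(d)//B3LYP-D3(BJ)/def2-SVP in the gas phase. For the two sides of the step it yields a -34.3 kcal/mol reaction energy in electronic energy between the separate, relaxed molecules of the two sides at B3LYP/6-31G(d)//B3LYP-D3(BJ)/def2-SVP in the gas phase. Set against B3LYP-D3(BJ)/def2-SVP, B3LYP/6-31G(d)//B3LYP-D3(BJ)/def2-SVP raises the barrier, counted from the separated molecules, by 4.3 kcal/mol, both in electronic energy in the gas phase.

What does PBE0-D3(BJ)/def2-TZVP assign on those geometries? Here the saddle point stands at a 16.9 kcal/mol barrier in electronic energy above the separated molecules at PBE0-D3(BJ)/def2-TZVP//B3LYP-D3(BJ)/def2-SVP in the gas phase. The two sides of the step are separated by a -39.1 kcal/mol reaction energy in electronic energy between the separate, relaxed molecules of the two sides at PBE0-D3(BJ)/def2-TZVP//B3LYP-D3(BJ)/def2-SVP in the gas phase. Set against B3LYP-D3(BJ)/def2-SVP, PBE0-D3(BJ)/def2-TZVP//B3LYP-D3(BJ)/def2-SVP moves the barrier, counted from the separated molecules, by 0.3 kcal/mol, which counts as about the same, both in electronic energy in the gas phase.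

Which barrier belongs to M06-2X/6-311+G(d,p)? On the same geometries the calculation returns a 20.0 kcal/mol barrier in electronic energy above the separated molecules at M06-2X/6-311+G(d,p)//B3LYP-D3(BJ)/def2-SVP in the gas phase. With it comes a -34.5 kcal/mol reaction energy in electronic energy between the separate, relaxed molecules of the two sides at M06-2X/6-311+G(d,p)//B3LYP-D3(BJ)/def2-SVP in the gas phase. Set against B3LYP-D3(BJ)/def2-SVP, M06-2X/6-311+G(d,p)//B3LYP-D3(BJ)/def2-SVP raises the barrier, counted from the separated molecules, by 3.3 kcal/mol, both in electronic energy in the gas phase.

And which barrier belongs to ωB97M-V/def2-TZVP? For this saddle point the calculation has a 20.3 kcal/mol barrier in electronic energy above the separated molecules at ωB97M-V/def2-TZVP//B3LYP-D3(BJ)/def2-SVP in the gas phase. The step as a whole carries a -36.1 kcal/mol reaction energy in electronic energy between the separate, relaxed molecules of the two sides at ωB97M-V/def2-TZVP//B3LYP-D3(BJ)/def2-SVP in the gas phase. Set against B3LYP-D3(BJ)/def2-SVP, ωB97M-V/def2-TZVP//B3LYP-D3(BJ)/def2-SVP raises the barrier, counted from the separated molecules, by 3.7 kcal/mol, both in electronic energy in the gas phase.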